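`C/C(CC#N)=[C:6]1\[CH2:3][C:4](=O)[O:1]1`

A methyl group and a cyanomethyl group sit on the alkene carbon next to C6 in the labelled step `C/C(CC#N)=[C:6]1\[CH2:3][C:4](=O)[O:1]1>>CC(CC#N)=[C:6]=[CH2:3].O=[C:4]=[O:1]`. The step drawn here, read from left to right, is a loss of carbon dioxide from a 4-alkylidene beta-lactone to an allene. The reactant holds a four-membered ring of three carbons and one oxygen. Within that ring, C6 is bonded to O1 and to C3, carries no hydrogen, and has its double bond running outward to the carbon that bears the methyl and cyanomethyl groups. C3 is a methylene carbon with two hydrogens, linking C6 to C4. C4 is the carbonyl carbon of the lactone: it closes the ring through O1 and carries its second oxygen outside the ring. The product side holds two separate molecules. One is the allene, in which C6 is doubly bonded to the carbon with the two groups and also to C3, now a terminal methylene. The other is carbon dioxide, in which C4 has O1 and the former carbonyl oxygen as its two doubly bonded partners. The C3-C4 bond breaks, and the O1-C6 bond breaks. C3-C6 rises to a double bond. C4-O1 rises to a double bond. One set of geometries, optimised at B3LYP-D3(BJ)/def2-SVP, serves both levels; reaction energies are differences between the separate, relaxed molecules of the two sides; the energies are electronic, in the gas phase. The reaction energy of this step is -1.8 kcal/mol at B3LYP/def2-SVP, 1.4 kcal/mol at B3LYP-D3(BJ)/def2-SVP: a shift of +3.2 kcal/mol; so the reaction energy changes sign with the level. Within the class, over 60 counted steps, the same change of level shifts the reaction energy by +3.3 kcal/mol in the median, by +2.9 kcal/mol to +4.5 kcal/mol in eight of ten; this step, one of those counted, lies inside that span. With a further step of this class in hand, its reaction energy at B3LYP/def2-SVP plus 3.3 kcal/mol stands for the one at B3LYP-D3(BJ)/def2-SVP, allowing 1.2 kcal/mol (how far the span above reaches from its median); the margin is on the shift between the two levels alone, not on how accurate either level is. On this step: -1.8 kcal/mol plus 3.3 kcal/mol gives 1.5 kcal/mol; the value computed at B3LYP-D3(BJ)/def2-SVP is 1.4 kcal/mol, a gap of 0.1 kcal/mol, inside the margin.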